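`C[C@@:7]12CC[C@@H:6]([N:9]=[N:4]1)[N:8]=[N:5]2`

As drawn, both reactants are the same cage. Two azo bridges, N9-N4 and N5-N8, span C7 and C6, and a two-carbon bridge links those atoms as well. C7 carries a methyl group and is bonded to N4 and N5, while C6 carries a hydrogen and is bonded to N9 and N8. The hydrogen member is `C[C@@:7]12CC[C@@H:6]([N:9]=[N:4]1)[N:8]=[N:5]2>>C[C:7]1=[N:4][N:9]=[CH:6]CC1.[N:8]#[N:5]`, and the carbamoyl member is `C[C@:7]12[C@H](C(N)=O)C[C@H:6]([N:9]=[N:4]1)[N:8]=[N:5]2>>C[C:7]1=[N:4][N:9]=[CH:6]C[C@H]1C(N)=O.[N:8]#[N:5]`. In both, C7-N5 and N8-C6 break and dinitrogen leaves, N5-N8 rises to a triple bond, C7-N4 and C6-N9 rise to double bonds, and N9-N4 drops to a single bond. The one change lies on the bridge carbon bonded to C7, which bears a hydrogen in one member and a carbamoyl group in the other. That carbon is no reacting atom; it stands next to C7.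

The forecaster reasoned that the carbamoyl group would press on its neighbours in the compact cage. It expected some of that pressure to ease as C7-N5 lengthened. The forecaster also expected the electron-withdrawing amide to drain C7 inductively and to ease the stretching of C7-N5. The forecaster concluded that the carbamoyl member would have the lower barrier and guessed a figure for the gap.

Unless something else is named, an energy here is an electronic energy at ωB97M-V/def2-TZVP on geometries from B3LYP-D3(BJ)/def2-SVP in the gas phase, and a barrier is counted from the reactant at its lowest located minimum. The blind forecast that the carbamoyl member would have the lower barrier holds: the barrier in electronic energy above the reactant at its lowest located minimum at ωB97M-V/def2-TZVP//B3LYP-D3(BJ)/def2-SVP in the gas phase for the carbamoyl member, 11.7 kcal/mol, is lower than that for the hydrogen member, 12.9 kcal/mol. On the size of the gap, the blind forecast of 1.5 kcal/mol for the gap by which the carbamoyl member would lie below the other, both barriers taken in electronic energy above the reactant at its lowest located minimum at ωB97M-V/def2-TZVP//B3LYP-D3(BJ)/def2-SVP in the gas phase, came out 0.3 kcal/mol too large, which counts as a hit. Stated from one member to the other, the barrier in electronic energy above the reactant at its lowest located minimum at ωB97M-V/def2-TZVP//B3LYP-D3(BJ)/def2-SVP in the gas phase of the carbamoyl member lies 1.2 kcal/mol below that of the hydrogen member.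

The transition states come next; by bond order is meant the Wiberg bond order in the IAO basis, at B3LYP-D3(BJ)/def2-SVP. The carbamoyl group stands beside C7. The bond to ask about at this point is C7-N5, and then N8-C6. In the calculation, C7-N5 and N8-C6 are about equally far along at the transition state of the hydrogen member, and C7-N5 and N8-C6 are about equally far along at the transition state of the carbamoyl member. Across the pair, the two members are about the same in the mean share of their change in bond order that the two breaking bonds have made, the share of its change in bond order that C7-N5 has made, the share of its change in bond order that N8-C6 has made and the synchronicity, all at the transition state. As for the place of the saddle point on the path, the transition state is central in both members.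

Each step ends in a six-membered ring and dinitrogen, with `CC1=NN=CCC1` for the hydrogen member and `CC1=NN=CC[C@H]1C(N)=O` for the carbamoyl member. At that end of the path, the reaction energy in electronic energy between the separate, relaxed molecules of the two sides at ωB97M-V/def2-TZVP//B3LYP-D3(BJ)/def2-SVP in the gas phase for the carbamoyl member, -37.0 kcal/mol, is lower than that for the hydrogen member, -35.4 kcal/mol. One further pair of barriers remains, and the barrier in electronic energy above the reactant at its lowest located minimum at B3LYP-D3(BJ)/def2-SVP in the gas phase for the hydrogen member, 9.8 kcal/mol, and that for the carbamoyl member, 9.2 kcal/mol, are about the same.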